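Question: for the step `COC(=O)[C:4]1=[C:7](c2ccc(Cl)cc2)[CH2:6][N:9]=[N:3][CH2:5]1>>COC(=O)[C:4]([C:7](c1ccc(Cl)cc1)=[CH2:6])=[CH2:5].[N:9]#[N:3]`, how high is the barrier, how long are the two breaking bonds at the transition state, and how far along is that transition state?

The forecaster pictured a six-membered ring shedding dinitrogen and leaving its four carbons as a conjugated diene. As drawn, from left to right, this step is a retro-Diels-Alder loss of dinitrogen from a 3,6-dihydropyridazine to a diene. The ring runs C4, C7, C6, N9, N3, C5 and back to C4. The ester group stands on C4, next to C5, and the chlorinated aryl group stands on C7, next to C6. As drawn, C6-N9 and C5-N3 break, C6-C7 and C4-C5 each rise to a double bond, C7-C4 drops to a single bond and N3-N9 rises to a triple bond.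

The forecaster reasoned that the driving force should be very large. It reasoned that dinitrogen should be an extremely stable leaving fragment and that the diene should gain from conjugation with the ester and aryl groups. It concluded that so strongly exothermic a fragmentation should have an early transition state. The forecaster expected the two carbon-nitrogen bonds to be stretched beyond a normal single-bond length by similar amounts. It reasoned that each conjugating group should help its neighbouring methylene take on partial double-bond character. It judged the two effects comparable, and it expected the aryl side to be the longer one. It reasoned that an aryl group should stabilise a developing allylic end slightly better than an ester would. For the barrier, the forecaster expected a value reduced by the two conjugating substituents against an unsubstituted ring.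

Energies come next, and two conventions apply. Energies are given in electronic energy at B3LYP-D3(BJ)/def2-TZVP//B3LYP-D3(BJ)/def2-SVP in the gas phase, unless something else is named, and a barrier is counted from the reactant at its lowest located minimum. By bond order is meant the Wiberg bond order in the IAO basis, by charge the IAO charge, at B3LYP-D3(BJ)/def2-SVP.

For the overall change the calculation gives a reaction energy of -35.2 kcal/mol in electronic energy between the separate, relaxed molecules of the two sides at B3LYP-D3(BJ)/def2-TZVP//B3LYP-D3(BJ)/def2-SVP in the gas phase. The climb to the saddle point comes out as an 8.1 kcal/mol barrier in electronic energy above the reactant at its lowest located minimum at B3LYP-D3(BJ)/def2-TZVP//B3LYP-D3(BJ)/def2-SVP in the gas phase. The blind forecast of 30.0 kcal/mol for the barrier in electronic energy above the reactant at its lowest located minimum at B3LYP-D3(BJ)/def2-TZVP//B3LYP-D3(BJ)/def2-SVP in the gas phase came out 21.9 kcal/mol too high.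

Now the geometry of that saddle point. The path runs in one stage, and the optimised structure has a single imaginary frequency of 486i cm-1. On the aryl side the path opens with a C6-N9 distance of 1.51 Å at the reactant end of the path and reaches a C6-N9 distance of 1.96 Å at the transition state. The forecast of 2.20 Å for C6-N9 came out 0.24 Å too long. On the ester side the corresponding values are a C5-N3 distance of 1.49 Å at the reactant end of the path and a C5-N3 distance of 1.73 Å at the transition state. The forecast of 2.15 Å for C5-N3 came out 0.42 Å too long. Set side by side, C6-N9 at the transition state, 1.96 Å, is longer than C5-N3, 1.73 Å.

The motion across the saddle point involves both breaking bonds: C6-N9 makes up 53% of the stretching of the two breaking bonds in the imaginary mode, and C5-N3 makes up 47% of the stretching of the two breaking bonds in the imaginary mode.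

The electrons give the next view of this structure. The calculation has C6-N9 with a bond order of 0.51 at the transition state and C5-N3 with a bond order of 0.65. Around the carbon frame the same point carries C6-C7 with a bond order of 1.32, C4-C5 with a bond order of 1.22 and C7-C4 with a bond order of 1.44. Between the two nitrogens stands N3-N9 with a bond order of 2.37. The charges on the two ring carbons that carry the breaking bonds complete this view. C6 shows a charge of -0.19 e on C6 at the reactant end of the path and a charge of -0.24 e on C6 at the transition state. C5 shows a charge of -0.19 e on C5 at the reactant end of the path and a charge of -0.18 e on C5 at the transition state.

How far along is the transition state? C6-N9 stands at 46% of its change in bond order, and C5-N3 stands at 33% of its change in bond order. On average the two breaking bonds stand at 39% of their change in bond order. The blind forecast that the transition state would be early holds: the saddle point is early.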